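When `CO[C:9]([CH:6]=[CH2:8])=[CH2:3]` meets `C/[CH:1]=[CH:5]/C=O`, which of the four paths open to this pair comes to the lowest barrier? I start from the drawings. The diene has its methoxy group on C9, and its two open ends are C3 and C8. The partner carries a methyl group on C1 and a formyl group on C5. On the para paths C8 pairs with C5 and C3 pairs with C1, as in `CO[C:9]([CH:6]=[CH2:8])=[CH2:3].C/[CH:1]=[CH:5]/C=O>>CO[C:9]1=[CH:6][CH2:8][C@@H:5](C=O)[C@H:1](C)[CH2:3]1`. The meta paths swap the partners, as in `CO[C:9]([CH:6]=[CH2:8])=[CH2:3].C/[CH:1]=[CH:5]/C=O>>CO[C:9]1=[CH:6][CH2:8][C@@H:1](C)[C@H:5](C=O)[CH2:3]1`: C8-C1 forms and C3-C5 forms. Either way two new bonds form and a six-membered ring closes. In that ring C6-C9 rises to a double bond, and C8-C6, C9-C3 and C1-C5 each drop to a single bond. Each pairing comes in two shapes, endo and exo, with the same bonds made. Endo means the formyl group points towards the diene's two inner carbons, and exo means it points away from them. That gives four paths to compare.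

Which pairing and which shape come out ahead? How evenly do the two new bonds form on each path? Before any energy, I want to see how far each ring closure has got, and for that bond orders are Wiberg bond orders in the IAO basis and charges are IAO charges, at B3LYP-D3(BJ)/def2-SVP.

Take the exo para path: on average the two forming bonds stand at 36% of their change in bond order at the transition state of the exo para path. At the transition state of the exo para path, C3-C1 is further along than C8-C5. Now the exo meta path: on average the two forming bonds stand at 39% of their change in bond order at the transition state of the exo meta path. At the transition state of the exo meta path, C8-C1 is further along than C3-C5. Turning to the endo para path, on average the two forming bonds stand at 31% of their change in bond order at the transition state of the endo para path. At the transition state of the endo para path, C8-C5 is less advanced than C3-C1. On the endo meta path, on average the two forming bonds stand at 38% of their change in bond order at the transition state of the endo meta path. In the same structure, C8-C1 is further along than C3-C5 at the transition state of the endo meta path.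

How high do these four transition states stand? Here the level is ωB97M-V/def2-TZVP//B3LYP-D3(BJ)/def2-SVP in the gas phase, energies are told in electronic energy and a barrier is measured from the separated molecules, save where something else is named. In rising order of the barrier in electronic energy above the separated molecules at ωB97M-V/def2-TZVP//B3LYP-D3(BJ)/def2-SVP in the gas phase: the endo para path, 17.4 kcal/mol; the exo para path, 19.4 kcal/mol; the endo meta path, 21.7 kcal/mol, and the exo meta path, 22.3 kcal/mol, about the same.

Between the two para shapes, the endo para path is favoured over the exo para path, of the paths computed. The barrier in electronic energy above the separated molecules at ωB97M-V/def2-TZVP//B3LYP-D3(BJ)/def2-SVP in the gas phase of the exo para path lies 2.0 kcal/mol above that of the endo para path. Staying with the endo shape and changing the pairing, the barrier in electronic energy above the separated molecules at ωB97M-V/def2-TZVP//B3LYP-D3(BJ)/def2-SVP in the gas phase of the endo meta path lies 4.3 kcal/mol above that of the endo para path. Between them the four paths show a range of 4.9 kcal/mol between the lowest and the highest value of the barrier in electronic energy above the separated molecules at ωB97M-V/def2-TZVP//B3LYP-D3(BJ)/def2-SVP in the gas phase in the series.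

What about the products? In rising order of the reaction energy in electronic energy between the separate, relaxed molecules of the two sides at ωB97M-V/def2-TZVP//B3LYP-D3(BJ)/def2-SVP in the gas phase: the endo meta path, -42.4 kcal/mol, and the exo meta path, -42.4 kcal/mol, and the endo para path, -41.9 kcal/mol, and the exo para path, -41.9 kcal/mol, about the same.

And what sets the transition states apart? Where do they stand along the path? The transition state is early in all four paths. How evenly are the two new bonds formed? In rising order of the synchronicity at the transition state: the endo para path, 0.46; the exo para path, 0.57; the endo meta path, 0.68, and the exo meta path, 0.70, about the same. Next I look at the two carbons of the partner's double bond. The endo para path carries -0.24 e on C5 at the transition state of the endo para path and -0.06 e on C1. The exo meta path carries -0.20 e on C5 at the transition state of the exo meta path and -0.08 e on C1.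

A second set of barriers comes from the method used for the geometries. The endo para path has a barrier on the endo para path of 9.0 kcal/mol in electronic energy above the separated molecules at B3LYP-D3(BJ)/def2-SVP in the gas phase. The exo para path has a barrier on the exo para path of 11.7 kcal/mol in electronic energy above the separated molecules at B3LYP-D3(BJ)/def2-SVP in the gas phase. The endo meta path has a barrier on the endo meta path of 14.4 kcal/mol in electronic energy above the separated molecules at B3LYP-D3(BJ)/def2-SVP in the gas phase. The exo meta path has a barrier on the exo meta path of 15.0 kcal/mol in electronic energy above the separated molecules at B3LYP-D3(BJ)/def2-SVP in the gas phase.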